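`C[C:7]([N+](=O)[O-])=[CH2:4].Fc1cc(F)cc([C:5](=[O:2])[O:8][OH:9])c1>>C[C@:7]1([N+](=O)[O-])[CH2:4][O:9]1.Fc1cc(F)cc([C:5]([OH:2])=[O:8])c1`

`C[C:7](Cl)=[CH2:4].Fc1cc(F)cc([C:5](=[O:2])[O:8][OH:9])c1>>C[C@:7]1(Cl)[CH2:4][O:9]1.Fc1cc(F)cc([C:5]([OH:2])=[O:8])c1`

Each of the two reactions drawn here, read from left to right, is an epoxidation of an alkene by a peracid (the Prilezhaev reaction).

The nitro member and the chloro member share one peracid: a benzene ring with two fluorine atoms, each meta to the ring carbon that bears the peroxy acid group. In that group the carbonyl carbon C5 is double-bonded to O2 and single-bonded to O8, O8 is linked to O9, and O9 carries H9. The alkene frame is shared as well: a terminal methylene carbon, C4, is double-bonded to C7, and C7 bears a methyl group. The bond changes are the same in both reactions. The C4-O9 and C7-O9 bonds form, and the O9-O8 bond breaks. The O9-H9 bond breaks and the H9-O2 bond forms. C4-C7 drops to a single bond, O8-C5 rises to a double bond, and C5-O2 drops to a single bond. The one group that differs stands directly on C7, an atom that gains a bond to O9: the nitro member has a nitro group there, the chloro member a chlorine atom. Each alkene ends as an epoxide, a three-membered ring of two carbon atoms and one oxygen atom, and the varied group and the methyl group both remain on C7. The other product of both reactions is the difluorobenzoic acid, with the former H9 on O2 and O8 as its carbonyl oxygen.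

The two barriers have the same kind of zero: the separated molecules; the numbers compared are electronic energies at B3LYP-D3(BJ)/def2-SVP; each structure is the one optimised in the gas phase, with the solvent model added by a single-point calculation; no lower barrier is named where the two lie within 1.0 kcal/mol.

In the gas phase one finds a barrier of 15.6 kcal/mol for the nitro member and of 12.1 kcal/mol for the chloro member: the two lie 3.5 kcal/mol apart, and the chloro member has the lower barrier.

In a conductor-like polarizable continuum model of acetonitrile the calculation gives 14.6 kcal/mol for the nitro member and 9.8 kcal/mol for the chloro member: the chloro member has the lower barrier, by 4.8 kcal/mol.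

The change from the gas phase to the conductor-like model of acetonitrile moves the nitro member's barrier by -1.0 kcal/mol and the chloro member's by -2.3 kcal/mol; taken as the chloro member's barrier less the nitro member's, the gap is -3.5 kcal/mol in the gas phase and -4.8 kcal/mol in the conductor-like model of acetonitrile, a move of 1.3 kcal/mol.

For the 539 pairs counted in this class, which 397 reactions make up, the sizes of the moves have these medians: 1.7 kcal/mol for a barrier, 0.5 kcal/mol for a gap; for eight of ten gaps the move is 1.3 kcal/mol or less; among the 380 pairs with a called gap in the gas phase the order is the same in the conductor-like model of acetonitrile for 320, the other way round for 3 and too close to call for 57; the count takes in this pair too.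

Should a further pair of this class come up, carry the gap over from the gas phase to the conductor-like model of acetonitrile unchanged and allow 1.3 kcal/mol, which covers eight cases of ten; a barrier by itself moves by 1.7 kcal/mol in the median, at least twice as far as a gap (0.5 kcal/mol); the 1.3 kcal/mol comes from the spread of the gaps' moves and says nothing of the error of the continuum model.

This pair's own move of the gap, 1.3 kcal/mol, lies within the 1.3 kcal/mol that covers eight cases of ten; the order of the two holds, with the chloro member the lower in the gas phase as in the conductor-like model of acetonitrile.

How often such an estimate holds was counted on some computed cases of the class; for further cases it may hold less often.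

B3LYP-D3(BJ)/def2-SVP puts the gas-phase barriers too low. On the same geometries ωB97M-V/def2-TZVP gives gas-phase barriers of 28.3 kcal/mol for the nitro member and 23.8 kcal/mol for the chloro member, though it may overshoot there.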